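`C[S@+:9]([CH2:5][CH:7]=[CH2:6])[CH-:3]C1OCCO1>>C[S:9][C@H:3](C1OCCO1)[CH2:6][CH:7]=[CH2:5]`

`CN(C)C(=O)[CH-:3][S@+:9](C)[CH2:5][CH:7]=[CH2:6]>>CN(C)C(=O)[C@H:3]([CH2:6][CH:7]=[CH2:5])[S:9]C`

As drawn, from left to right, either reaction is a [2,3]-sigmatropic rearrangement of an allylic sulfonium or ammonium ylide.

One group changes between the two structures. In the 1,3-dioxolan-2-yl member it is a five-membered ring, attached through the ring carbon that lies between the two oxygens; in the dimethylcarbamoyl member it is a carbonyl carbon bonded to a nitrogen with two methyl groups. The rest of the two starting molecules is the same. Each is a sulfonium ylide: S9 bears the formal positive charge and carries a methyl group, the allyl chain C5, C7, C6 and the carbon C3, while C3 bears the formal negative charge and one hydrogen. In both reactions C6-C3 forms and C5-S9 breaks. Within the allyl chain, C7-C5 rises to a double bond and C6-C7 drops to a single bond. The changed group stands directly on C3, an atom that gains a bond. S9 stays bonded to C3 and keeps its methyl group. Each product is a neutral thioether: C3 holds one hydrogen, the methylthio group, the changed group and the allyl chain through C6, with C5 as the terminal methylene end.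

The level and the medium stay the same throughout: B3LYP-D3(BJ)/def2-SVP, in the gas phase; a gap is called only where it is larger than 1.0 kcal/mol; each structure is optimised at B3LYP-D3(BJ)/def2-SVP, and the harmonic frequencies are computed on it at the same level; the zero of both barriers is the reactant at its lowest located minimum; a free energy here means 298.15 K and an ideal gas at 1 atm for every molecule.

The 1,3-dioxolan-2-yl member comes to a barrier of 2.4 kcal/mol in electronic energy, the dimethylcarbamoyl member to one of 7.4 kcal/mol; between the two lies a gap of 5.0 kcal/mol, the 1,3-dioxolan-2-yl member being the lower.

In free energy the calculation gives 1.9 kcal/mol for the 1,3-dioxolan-2-yl member and 7.5 kcal/mol for the dimethylcarbamoyl member, a gap of 5.6 kcal/mol with the 1,3-dioxolan-2-yl member as the lower.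

Going from electronic energy to free energy, the barrier of the 1,3-dioxolan-2-yl member moves by -0.5 kcal/mol, that of the dimethylcarbamoyl member by +0.1 kcal/mol; with its sign, as the dimethylcarbamoyl member's barrier less the 1,3-dioxolan-2-yl member's, the gap reads +5.0 kcal/mol and then +5.6 kcal/mol: a move of 0.6 kcal/mol.

For the 30 pairs counted in this class, which 38 reactions make up, a barrier's move has a median size of 0.7 kcal/mol, a gap's move one of 0.3 kcal/mol, and eight of ten gaps move by no more than 0.6 kcal/mol; of the 15 pairs with a called gap in electronic energy the order is the same in free energy for 13, the other way round for none and too close to call for 2; this pair is among those counted.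

When a further pair of the class is taken up, the gap in electronic energy carries over to free energy as it is, within 0.6 kcal/mol in eight cases of ten; the barriers themselves move at least twice as far: 0.7 kcal/mol in the median against 0.3 kcal/mol; these numbers leave aside how near the harmonic treatment comes to the truth.

This pair's gap moves by 0.6 kcal/mol, within the allowance of 0.6 kcal/mol; and the order stands: the lower barrier is the 1,3-dioxolan-2-yl member's in electronic energy and in free energy.

How often such an estimate holds was counted on some computed cases of the class; for further cases it may hold less often.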